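`Fc1ccccc1[C:4]([CH:10]=[C:9]=[O:1])=[O:2].C[C:6]#[C:5]C`

Start with what sits on the reacting atoms. C9 is the ketene carbon, double-bonded to O1 and to C10. C10 bears one hydrogen and links to C4, the carbonyl carbon that holds O2 and the fluorinated phenyl ring. In the other partner, C5 and C6 form a triple bond, and each carries one methyl group.

What is drawn? The reaction reads `Fc1ccccc1[C:4]([CH:10]=[C:9]=[O:1])=[O:2].C[C:6]#[C:5]C>>C[c:6]1[o:2][c:4](-c2ccccc2F)[cH:10][c:9](=[O:1])[c:5]1C`. As drawn, from left to right, this step is a [4+2] cycloaddition of an alpha-oxoketene with an alkyne to a 4H-pyran-4-one. Two bonds form: O2-C6 and C9-C5. The drawn product has a six-membered ring.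

What would one expect from these structures alone? C9 should be the most electrophilic site. The two methyl groups should help the alkyne attack it. The forecaster judged the alkyne only weakly activated because it saw no heteroatom donor on it. For the energy released, the forecaster reasoned that the ketene and the alkyne would give up two high-energy pi systems for two new sigma bonds. It reasoned that the delocalized new ring would add further stabilization.

How high is the barrier? Barriers are counted from the complex of the two partners; unless something else is named they are given in electronic energy, in the gas phase, at ωB97M-V/def2-TZVP//B3LYP-D3(BJ)/def2-SVP. The calculation gives a barrier of 26.8 kcal/mol in electronic energy above the complex of the two partners at ωB97M-V/def2-TZVP//B3LYP-D3(BJ)/def2-SVP in the gas phase. The blind forecast of 23.0 kcal/mol for the barrier in electronic energy above the complex of the two partners at ωB97M-V/def2-TZVP//B3LYP-D3(BJ)/def2-SVP in the gas phase came out 3.8 kcal/mol too low.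

What happens to that figure in other kinds of energy? Next comes a barrier of 27.1 kcal/mol in electronic energy with zero-point energy above the complex of the two partners at ωB97M-V/def2-TZVP//B3LYP-D3(BJ)/def2-SVP in the gas phase. The enthalpy of activation is the heat that must go in, at constant pressure, to bring the starting complex to the saddle point. Its value here is a barrier of 25.9 kcal/mol in enthalpy above the complex of the two partners at ωB97M-V/def2-TZVP//B3LYP-D3(BJ)/def2-SVP in the gas phase. The harmonic treatment yields a barrier of 30.5 kcal/mol in free energy (harmonic, 1 atm) above the complex of the two partners at ωB97M-V/def2-TZVP//B3LYP-D3(BJ)/def2-SVP in the gas phase. The Grimme treatment of the low modes yields a barrier of 29.1 kcal/mol in free energy (low modes after Grimme, 1 atm) above the complex of the two partners at ωB97M-V/def2-TZVP//B3LYP-D3(BJ)/def2-SVP in the gas phase. On the other standard state, the harmonic treatment yields a barrier of 30.5 kcal/mol in free energy (harmonic, 1 M) above the complex of the two partners at ωB97M-V/def2-TZVP//B3LYP-D3(BJ)/def2-SVP in the gas phase. The Grimme treatment there yields a barrier of 29.1 kcal/mol in free energy (low modes after Grimme, 1 M) above the complex of the two partners at ωB97M-V/def2-TZVP//B3LYP-D3(BJ)/def2-SVP in the gas phase.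

What does the method do, with the geometries kept? On the geometries optimised at B3LYP-D3(BJ)/def2-SVP, the saddle point's and those of the minima on both sides, the barrier in electronic energy above the complex of the two partners in the gas phase comes to 21.8 kcal/mol at B3LYP-D3(BJ)/def2-SVP, 23.0 kcal/mol at B3LYP-D3(BJ)/def2-TZVP, 25.0 kcal/mol at M06-2X/6-31G(d) and 26.8 kcal/mol at ωB97M-V/def2-TZVP. Going from B3LYP-D3(BJ)/def2-SVP to B3LYP-D3(BJ)/def2-TZVP//B3LYP-D3(BJ)/def2-SVP, in electronic energy in the gas phase, raises the barrier, counted from the complex of the two partners, by 1.2 kcal/mol. Going from B3LYP-D3(BJ)/def2-SVP to M06-2X/6-31G(d)//B3LYP-D3(BJ)/def2-SVP, in electronic energy in the gas phase, raises the barrier, counted from the complex of the two partners, by 3.2 kcal/mol.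

What does a surrounding continuum do? Going from the gas phase to a conductor-like polarizable continuum model of acetonitrile at B3LYP-D3(BJ)/def2-SVP, in electronic energy, moves the barrier, counted from the complex of the two partners, by 0.2 kcal/mol, which counts as about the same. Going from the gas phase to the SMD (solvation model based on density) continuum model of acetonitrile at B3LYP-D3(BJ)/def2-SVP, in electronic energy, moves the barrier, counted from the complex of the two partners, by 0.6 kcal/mol, which counts as about the same. Going from the gas phase to a conductor-like polarizable continuum model of toluene at B3LYP-D3(BJ)/def2-SVP, in electronic energy, moves the barrier, counted from the complex of the two partners, by 0.1 kcal/mol, which counts as about the same. Going from the gas phase to the SMD (solvation model based on density) continuum model of toluene at B3LYP-D3(BJ)/def2-SVP, in electronic energy, moves the barrier, counted from the complex of the two partners, by 0.8 kcal/mol, which counts as about the same.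

Where does the step lead? The step has a -52.7 kcal/mol reaction energy in electronic energy between the minima at the two ends of the path at B3LYP-D3(BJ)/def2-SVP in the gas phase. It also has a -49.4 kcal/mol reaction energy in electronic energy between the minima at the two ends of the path at ωB97M-V/def2-TZVP//B3LYP-D3(BJ)/def2-SVP in the gas phase. The blind forecast of -65.0 kcal/mol for the reaction energy in electronic energy between the minima at the two ends of the path at ωB97M-V/def2-TZVP//B3LYP-D3(BJ)/def2-SVP in the gas phase came out 15.6 kcal/mol too low.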